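Let us begin with what the forecaster could see: the drawing on the board, the list of bonds that change, the level and the medium. What it could not see is any length, any charge or any energy from the calculation. Here is the drawing, so that we all start from the same place: `C[C:8](C)([CH2:5]C(F)(F)F)[N+:2](C)(C)[O-:7]>>C[C:8](C)=[CH:5]C(F)(F)F.C[N:2](C)[OH:7]`.

As drawn, from left to right, this step is a Cope elimination.

Let us read the structures first. C8 carries two methyl groups and N2. N2 carries two further methyl groups and O7, with a formal plus charge on N2 and a formal minus charge on O7. C5 stands next to C8, holds H5 and one further hydrogen, and bears the trifluoromethyl group. On the right of the arrow, H5-O7 forms, H5-C5 breaks, C8-N2 breaks, and C5-C8 rises to a double bond. We get two neutral molecules from one.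

Now the forecaster's reasoning, as we retell it. The forecaster reasoned that the tertiary carbon C8 would hold a weak C8-N2 bond and that this should lower the barrier. The forecaster thought the trifluoromethyl group would make H5 more acidic and its transfer to O7 easier. The forecaster also expected that group to disfavour the developing double bond. The forecaster concluded that the acidified hydrogen and the tertiary carbon should both assist on balance. For the lengths, the forecaster expected that H5 would depart readily and would stand a little closer to O7 than to C5. The forecaster pictured a balanced and central transition state.

Now we turn to the calculation, which locates the saddle point with a single imaginary frequency of 1067i cm-1. We take the carbon side of the moving hydrogen, where the reactant has H5-C5 at 1.10 Å at the reactant end of the path and the optimised saddle point has H5-C5 at 1.33 Å at the transition state. The forecast of 1.35 Å for H5-C5 is 0.02 Å longer than the calculated value and counts as a hit.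

On to the oxygen side, where the structure shows H5-O7 at 1.26 Å. The forecast of 1.25 Å for H5-O7 is 0.01 Å shorter than the calculated value and counts as a hit. The path ends with H5-O7 at 0.97 Å at the product end of the path.

For the carbon-nitrogen bond we write up C8-N2 at 1.61 Å at the reactant end of the path and then C8-N2 at 2.11 Å at the transition state.

Next we want to know how far each bond has come. For that, by bond order is meant the Wiberg bond order in the IAO basis, by charge the IAO charge, at B3LYP-D3(BJ)/def2-SVP. On the board go an H5-O7 bond order of 0.41 at the transition state, an H5-C5 bond order of 0.47 and a C8-N2 bond order of 0.41. The bond order of C8-N2 at the transition state, 0.41, is smaller than that of H5-C5, 0.47. Between the two carbons of the new double bond stands a C5-C8 bond order of 1.24 at the transition state.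

Now we go bond by bond. H5-O7 stands at 46% of its change in bond order; H5-C5 stands at 47% of its change in bond order; C8-N2 stands at 50% of its change in bond order. The three forming and breaking bonds have made 48% of their change in bond order on average, and the calculation gives a synchronicity of 0.98 at the transition state. H5-O7, H5-C5 and C8-N2 are about equally far along at the transition state. The blind forecast that the transition state would be central holds: the saddle point is central.

Then we look at the imaginary mode. Of the stretching of the three forming and breaking bonds in the imaginary mode, H5-O7 makes up 53%; of the stretching of the three forming and breaking bonds in the imaginary mode, H5-C5 makes up 46%; of the stretching of the three forming and breaking bonds in the imaginary mode, C8-N2 makes up 0%. Along the path H5-C5 and H5-O7 change together.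

We can also follow the charges, atom by atom. The oxygen has a charge of -0.70 e on O7 at the reactant end of the path and then a charge of -0.50 e on O7 at the transition state. For the nitrogen the pair is a charge of 0.26 e on N2 at the reactant end of the path and a charge of 0.11 e on N2 at the transition state. The moving hydrogen shows a charge of 0.19 e on H5 at the reactant end of the path and a charge of 0.25 e on H5 at the transition state.

That leaves the energies for the end of our board. Unless something else is named, barriers are counted from the minimum at the reactant end of the path and given in electronic energy, in the gas phase, at ωB97X-D/def2-TZVP//B3LYP-D3(BJ)/def2-SVP. Between the two ends stands a -4.1 kcal/mol reaction energy in electronic energy between the minima at the two ends of the path at ωB97X-D/def2-TZVP//B3LYP-D3(BJ)/def2-SVP in the gas phase. For the climb itself the calculation gives an 18.1 kcal/mol barrier in electronic energy above the minimum at the reactant end of the path at ωB97X-D/def2-TZVP//B3LYP-D3(BJ)/def2-SVP in the gas phase. The blind forecast of 25.0 kcal/mol for the barrier in electronic energy above the minimum at the reactant end of the path at ωB97X-D/def2-TZVP//B3LYP-D3(BJ)/def2-SVP in the gas phase lies 6.9 kcal/mol over the calculated value.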